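`COC(=O)[C:4]#[N+:6][N-:7]C.C[C:9]#[C:5]Br`

Look for the bonds C4-C9 and N7-C5 in this reaction, and ask which bonds have to be made and which broken: `COC(=O)[C:4]#[N+:6][N-:7]C.C[C:9]#[C:5]Br>>COC(=O)[c:4]1[n:6][n:7](C)[c:5](Br)[c:9]1C`. The step drawn here, read from left to right, is a 1,3-dipolar cycloaddition of a nitrile imine to an alkyne. What is the molecule `C[N-:7][N+:6]#[C:4]C(=O)OC`? It is the nitrile imine, a chain of C4, N6 and N7 with a triple bond C4-N6, a formal positive charge on N6 and a formal negative charge on N7. C4 carries the methyl ester group, and N7 carries a methyl group. And `C[C:9]#[C:5]Br`? It is the alkyne, with the triple bond C9-C5; C5 carries the bromine atom, and C9 carries a methyl group. What has to be made? C4-C9 forms, and N7-C5 forms. You can see the result in the product `COC(=O)[c:4]1[n:6][n:7](C)[c:5](Br)[c:9]1C`, which has a ring of five atoms: C4, N6, N7, C5 and C9. What has to be broken? Neither triple bond comes apart entirely: you find C4-N6 and C9-C5 drawn as triple bonds on the left and as ring bonds on the right, and the product carries neither formal charge. One level serves throughout, B3LYP-D3(BJ)/def2-SVP, and the energies are electronic; every structure stays as optimised in the gas phase; a solvent model changes the energy alone; the zero of every barrier is the separated molecules. From the gas phase to a conductor-like polarizable continuum model of toluene this step's barrier goes from 5.9 kcal/mol to 7.1 kcal/mol, a shift of +1.2 kcal/mol with the change of medium. Looking at all 341 counted steps of this class, the shift of the barrier has +1.2 kcal/mol as its median and +0.8 kcal/mol to +1.7 kcal/mol as the span of eight in ten; this step, itself counted, lies within that span. With a further step of the class in view, the barrier in the gas phase plus 1.2 kcal/mol serves as the estimate of the one in the conductor-like model of toluene, the margin being 0.5 kcal/mol, the span's greatest distance from the median; that margin is on the change of medium alone. For the step at hand, 5.9 kcal/mol plus 1.2 kcal/mol gives 7.1 kcal/mol, the very value computed in the conductor-like model of toluene, to the tenth; the barrier in the gas phase, left as it is, lies 1.2 kcal/mol from the value computed in the conductor-like model of toluene.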